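What stands on the reacting atoms of `CO[C:3]([O:1][CH2:6][C:8](C#N)=[CH2:9])=[CH2:5]`? C3 carries a methoxy group, the ether oxygen O1 and the terminal methylene C5. O1 is bonded to the methylene C6, C6 to C8, and C8 bears a cyano group and the methylene C9. To reach `CO[C:3](=[O:1])[CH2:5][CH2:9][C:8](C#N)=[CH2:6]`, C5-C9 forms and O1-C6 breaks. C3-O1 rises to a double bond, and so does C6-C8. C5-C3 drops to a single bond, as does C8-C9. The reacting atoms form a ring of six atoms at the transition state, a chair.

What would one say before any number is known? The forecaster reasoned that the methoxy group on C3 should ease the rearrangement through its lone pair. It thought that this lone pair would steady the positive character growing on C3. The cyano group on C8 was expected to count for only a slight acceleration. The forecaster concluded that the barrier should lie somewhat below that of an unsubstituted allyl vinyl ether. For the reaction energy, the forecaster argued that trading a carbon-carbon double bond for a carbon-oxygen double bond should pay strongly, and that the ester of the product would add to this. It assumed that the conjugation of alkene and cyano group would cancel between the two sides.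

A barrier means nothing until its convention is fixed: energies are given in electronic energy at ωB97M-V/def2-TZVP//B3LYP-D3(BJ)/def2-SVP in the gas phase, unless something else is named, and a barrier is counted from the reactant at its lowest located minimum. In that convention the calculation finds a barrier of 20.9 kcal/mol in electronic energy above the reactant at its lowest located minimum at ωB97M-V/def2-TZVP//B3LYP-D3(BJ)/def2-SVP in the gas phase. On the height of the climb, the blind forecast of 27.0 kcal/mol for the barrier in electronic energy above the reactant at its lowest located minimum at ωB97M-V/def2-TZVP//B3LYP-D3(BJ)/def2-SVP in the gas phase was 6.1 kcal/mol too high. The product side comes out with a -38.7 kcal/mol reaction energy in electronic energy between the separate, relaxed molecules of the two sides at ωB97M-V/def2-TZVP//B3LYP-D3(BJ)/def2-SVP in the gas phase. The blind forecast of -27.0 kcal/mol for the reaction energy in electronic energy between the separate, relaxed molecules of the two sides at ωB97M-V/def2-TZVP//B3LYP-D3(BJ)/def2-SVP in the gas phase was 11.7 kcal/mol too high.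

Which other numbers describe the same saddle point? With the vibrations at rest included, the chair has a barrier of 19.9 kcal/mol in electronic energy with zero-point energy above the reactant at its lowest located minimum at ωB97M-V/def2-TZVP//B3LYP-D3(BJ)/def2-SVP in the gas phase. The enthalpy of activation is the gap in heat content between saddle point and reactant, thermal energy of motion included. For this kind of energy, going from electronic energy to enthalpy at B3LYP-D3(BJ)/def2-SVP in the gas phase lowers the barrier, counted from the reactant at its lowest located minimum, by 1.3 kcal/mol. The next kind is the harmonic free energy, and going from electronic energy to free energy (harmonic, 1 atm) at B3LYP-D3(BJ)/def2-SVP in the gas phase moves the barrier, counted from the reactant at its lowest located minimum, by 0.3 kcal/mol, which counts as about the same. Treating the low modes after Grimme leaves a barrier of 20.2 kcal/mol in free energy (low modes after Grimme, 1 atm) above the reactant at its lowest located minimum at ωB97M-V/def2-TZVP//B3LYP-D3(BJ)/def2-SVP in the gas phase. The other standard state yields a barrier of 20.2 kcal/mol in free energy (low modes after Grimme, 1 M) above the reactant at its lowest located minimum at ωB97M-V/def2-TZVP//B3LYP-D3(BJ)/def2-SVP in the gas phase.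

From where else can one count? The path itself ends in a minimum of its own, and from there the computed climb is a barrier of 18.0 kcal/mol in electronic energy above the minimum at the reactant end of the path at ωB97M-V/def2-TZVP//B3LYP-D3(BJ)/def2-SVP in the gas phase.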